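Let us start with what is drawn. The furan `CO[c:9]1[cH:6][cH:8]o[cH:7]1` carries a methoxy group on C9, and C9 sits next to the ring carbon C7; the other ring carbon beside the furan oxygen is C8, with C6 as its neighbour. The partner `COC(=O)[CH:1]=[O:2]` is an aldehyde, C1 doubly bonded to O2, with a methyl ester group directly on C1. Two bonds form: C8-C1 forms and C7-O2 forms. Inside the furan, C6-C9 rises to a double bond while C6-C8 and C7-C9 drop to single bonds, and the carbonyl C1-O2 drops to a single bond. We end at `COC(=O)[C@H:1]1[O:2][C@@H:7]2O[C@H:8]1[CH:6]=[C:9]2OC`, where the methoxy group stands on the C6-C9 double bond. The reacting atoms make a ring of six atoms at the saddle point, which is endo, with the ester carbonyl group s-cis to the reacting C1-O2 bond.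

What would we say with no computer at hand? The forecaster reasoned that the furan would give up its cyclic stabilisation and that a strong carbonyl double bond would be spent. It thought the new carbon-oxygen single bond, the ester group and the enol ether in the product should pay this back with a small surplus. For the climb, the forecaster judged the two partners electronically well paired. It reasoned that C1 attaches to the terminus that the methoxy group helps less, which should make the climb harder than in the ideal orientation.

Now we need energies, and a convention: unless something else is named, an energy here is an electronic energy at ωB97M-V/def2-TZVP on geometries from B3LYP-D3(BJ)/def2-SVP in the gas phase, and a barrier is counted from the separated molecules. For the saddle point we get a 14.0 kcal/mol barrier in electronic energy above the separated molecules at ωB97M-V/def2-TZVP//B3LYP-D3(BJ)/def2-SVP in the gas phase. On that number, the blind forecast of 24.0 kcal/mol for the barrier in electronic energy above the separated molecules at ωB97M-V/def2-TZVP//B3LYP-D3(BJ)/def2-SVP in the gas phase was 10.0 kcal/mol too high. The product side: the blind forecast of -9.0 kcal/mol for the reaction energy in electronic energy between the separate, relaxed molecules of the two sides at ωB97M-V/def2-TZVP//B3LYP-D3(BJ)/def2-SVP in the gas phase was 0.4 kcal/mol too high, which counts as a hit.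

From where do we count? The two partners form a complex, and from that zero the calculation finds a 17.4 kcal/mol barrier in electronic energy above the complex of the two partners at ωB97M-V/def2-TZVP//B3LYP-D3(BJ)/def2-SVP in the gas phase. At the geometry's own level, counted from the complex of the two partners the barrier in electronic energy at B3LYP-D3(BJ)/def2-SVP in the gas phase is 7.0 kcal/mol higher than counted from the separated molecules. Keep basis-set superposition in mind: with a double-zeta basis, partners that sit close use each other's basis functions, so the complex and the saddle point both come out a few kcal/mol too low relative to the separated molecules.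

What do other levels say on the same geometries? Side by side, keeping the structures of the saddle point and of the minima on both sides as B3LYP-D3(BJ)/def2-SVP gave them, the barrier in electronic energy above the separated molecules in the gas phase is 11.7 kcal/mol at B3LYP-D3(BJ)/def2-SVP, 10.4 kcal/mol at B3LYP-D3(BJ)/6-31G(d), 11.2 kcal/mol at M06-2X/6-31G(d), 7.8 kcal/mol at PBE0-D3(BJ)/def2-SVP and 14.0 kcal/mol at ωB97M-V/def2-TZVP. Against the geometry's own level, going from B3LYP-D3(BJ)/def2-SVP to B3LYP-D3(BJ)/6-31G(d)//B3LYP-D3(BJ)/def2-SVP, in electronic energy in the gas phase, lowers the barrier, counted from the separated molecules, by 1.3 kcal/mol. Changing the functional as well, going from B3LYP-D3(BJ)/def2-SVP to M06-2X/6-31G(d)//B3LYP-D3(BJ)/def2-SVP, in electronic energy in the gas phase, moves the barrier, counted from the separated molecules, by 0.4 kcal/mol, which counts as about the same. And finally, going from B3LYP-D3(BJ)/def2-SVP to PBE0-D3(BJ)/def2-SVP//B3LYP-D3(BJ)/def2-SVP, in electronic energy in the gas phase, lowers the barrier, counted from the separated molecules, by 3.9 kcal/mol.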